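Bonds to break, reading `COC(=O)[C:8]1=[C:7](c2c(F)c(F)c(F)c(F)c2F)[C@H:9]2O[C@@H:3]1[CH:2]=[CH:5]2>>COC(=O)[C:8]#[C:7]c1c(F)c(F)c(F)c(F)c1F.o1[cH:9][cH:5][cH:2][cH:3]1` from left to right: C9-C7 and C3-C8. The step drawn here, read from left to right, is a retro-Diels-Alder loss of an alkyne from a 7-oxanorbornadiene to a furan. No new pair of atoms gets joined anywhere on the product side, which is worth noting for later: every change beyond those two breaks is a change of bond order between atoms already bonded.

Left side, one molecule: a bicycle with C3 and C9 as its two bridgeheads, each carrying one hydrogen. Three bridges link them: a lone oxygen atom bonded to both, the pair C8 and C7 joined by a drawn double bond, and the pair C2 and C5 joined by a second drawn double bond. C8 carries the methyl ester group. C7 carries the pentafluorophenyl ring, a benzene ring with fluorine on all five free positions. C2 and C5 carry one hydrogen each.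

Of the two bonds that break, C3-C8 ties a bridgehead to the ester-bearing carbon and C9-C7 ties the other bridgehead to the ring-bearing carbon.

Right side, two molecules. One is the alkyne, where C8-C7 rises to a triple bond and neither carbon has a hydrogen. The other is the furan, a five-membered ring of one oxygen and four carbons. In that ring C9-C5 rises to a double bond, C2-C3 rises to a double bond, and C5-C2 drops to a single bond. The furan oxygen has C9 and C3 as its two neighbours. Neither side carries a formal charge.

Both levels are run on one set of geometries, from B3LYP-D3(BJ)/def2-SVP; the comparison is of electronic energies in the gas phase; a reaction energy is the difference between the separate, relaxed molecules of the two sides. From B3LYP-D3(BJ)/def2-SVP to B3LYP-D3(BJ)/def2-TZVP this step's reaction energy goes from 19.6 kcal/mol to 13.4 kcal/mol: a shift of -6.2 kcal/mol. Over 242 counted steps of this class, the median shift is -4.5 kcal/mol, with eight of ten between -6.1 kcal/mol and -3.8 kcal/mol; this step, one of those counted, lies under that span. Given a further step of the class, its reaction energy at B3LYP-D3(BJ)/def2-SVP less 4.5 kcal/mol stands for the one at B3LYP-D3(BJ)/def2-TZVP; 1.6 kcal/mol is the margin, that span's farthest reach from its median; the margin is on the shift between the two levels alone, not on how accurate either level is. For this step the rule yields 19.6 kcal/mol less 4.5 kcal/mol, that is 15.1 kcal/mol, where B3LYP-D3(BJ)/def2-TZVP gives 13.4 kcal/mol; the two values lie 1.7 kcal/mol apart, outside the margin. With the geometries unchanged, a better level, ωB97M-V/def2-TZVP, gives this step a reaction energy of +22.0 kcal/mol.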